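I start with `C/[C:9](O)=[N:4]\[NH:2][CH:5]=O` and read what sits where. C9 carries a methyl group and a hydroxyl group, and it is doubly bonded to N4. N4 is singly bonded to N2. N2 bears one hydrogen and the formyl carbon C5. C5 has its own hydrogen and a carbonyl oxygen. That is the whole chain.

Now the product, `C[C:9]1(O)[N:4]([CH:5]=O)[NH:2]1`. C9, N4 and N2 make a three-membered ring. C9 keeps its methyl and hydroxyl groups. N2 keeps its hydrogen. The formyl group now sits on N4.

I list the changes. N2-C9 forms, and that closes the small ring. C5-N4 forms. N2-C5 breaks. So the formyl group moves from one nitrogen to its neighbour. C9-N4 drops to a single bond. I commit to that list: two bonds form, one breaks, one changes its order.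

Which atoms take part at the saddle point? C9, N4, N2 and C5. There the reacting atoms form a ring of four atoms.

The saddle point and the minima on both sides were optimised once. Each other level is a single point on those geometries. I fix the convention now: the level is B3LYP-D3(BJ)/def2-SVP in the gas phase and the energies are given in electronic energy, unless something else is named; a barrier is counted from the minimum at the reactant end of the path.

My questions are these. How high is the barrier at the geometry's own level? What does the dispersion term do to it? What do the other levels give for the same saddle point? How do the reaction energies come out?

Barriers come next. The barrier in electronic energy above the minimum at the reactant end of the path in the gas phase, always with the saddle point and the minima on both sides as optimised at B3LYP-D3(BJ)/def2-SVP, comes to 73.4 kcal/mol at B3LYP-D3(BJ)/def2-SVP, 73.0 kcal/mol at B3LYP/def2-SVP, 67.0 kcal/mol at M06-2X/def2-TZVP and 67.8 kcal/mol at ωB97M-V/def2-TZVP.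

Now the reaction energies, in the same order of levels. At the geometry's own level I find a 31.2 kcal/mol reaction energy in electronic energy between the minima at the two ends of the path at B3LYP-D3(BJ)/def2-SVP in the gas phase. With the dispersion term left out, the calculation yields a 31.0 kcal/mol reaction energy in electronic energy between the minima at the two ends of the path at B3LYP/def2-SVP//B3LYP-D3(BJ)/def2-SVP in the gas phase. The third level returns a 26.2 kcal/mol reaction energy in electronic energy between the minima at the two ends of the path at M06-2X/def2-TZVP//B3LYP-D3(BJ)/def2-SVP in the gas phase. The fourth comes to a 26.6 kcal/mol reaction energy in electronic energy between the minima at the two ends of the path at ωB97M-V/def2-TZVP//B3LYP-D3(BJ)/def2-SVP in the gas phase.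

Now the shifts of the barrier against the geometry's own level. I take the dispersion term by itself: at B3LYP-D3(BJ)/def2-SVP, in electronic energy, the D3(BJ) dispersion term moves the barrier, counted from the minimum at the reactant end of the path, by 0.4 kcal/mol, which counts as about the same. Next level in my order: going from B3LYP-D3(BJ)/def2-SVP to M06-2X/def2-TZVP//B3LYP-D3(BJ)/def2-SVP, in electronic energy in the gas phase, lowers the barrier, counted from the minimum at the reactant end of the path, by 6.4 kcal/mol. And the remaining one: going from B3LYP-D3(BJ)/def2-SVP to ωB97M-V/def2-TZVP//B3LYP-D3(BJ)/def2-SVP, in electronic energy in the gas phase, lowers the barrier, counted from the minimum at the reactant end of the path, by 5.6 kcal/mol.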